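In `COC[C:1](COC)=[S+:6][O-:8].FC(F)(F)[C:7]#[C:5]C(F)(F)F>>COC[C:1]1(COC)[S:6][O:8][C:5](C(F)(F)F)=[C:7]1C(F)(F)F` two bonds have to be made, C1-C7 and O8-C5, and no bond has to be broken outright. Of the drawn multiple bonds, C1-S6 drops to a single bond and C7-C5 drops to a double bond. S6-O8 is drawn single on both sides, with the formal charges on S6 and O8 present on the left and absent on the right.

Start with `COC[C:1](COC)=[S+:6][O-:8]`. C1 carries two methoxymethyl groups and a double bond to S6, and S6 carries O8. S6 bears a formal plus charge and O8 a formal minus charge, so the molecule is neutral overall. Read along the chain, C1, S6 and O8 make a row of three atoms with C1 and O8 at its ends. The partner `FC(F)(F)[C:7]#[C:5]C(F)(F)F` offers two carbons, C5 and C7, joined by a triple bond, and each of them carries one trifluoromethyl group. Swapping C5 and C7 leaves the drawn alkyne unchanged, so there is one way of joining the two partners as drawn.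

Joining the ends of the row to the ends of the triple bond closes a ring. C1 bonds to C7 and O8 bonds to C5, and the product `COC[C:1]1(COC)[S:6][O:8][C:5](C(F)(F)F)=[C:7]1C(F)(F)F` holds a ring of five atoms, running C1, S6, O8, C5, C7 and back to C1. In that ring C1 has four single bonds, to the two methoxymethyl groups, to S6 and to C7. S6 has two neighbours and no formal charge, and O8 links S6 to C5. C7-C5 is the one double bond of the ring, and each of its carbons still carries its trifluoromethyl group.

Both new bonds, C1-C7 and O8-C5, form in the same step. C1, S6, O8, C5 and C7 are the reacting atoms, and at the saddle point they form a ring of five atoms.

Energies are electronic, at B3LYP-D3(BJ)/def2-SVP; the barrier is counted from the complex of the two partners; each number in a solvent rests on single points at the gas-phase geometries and is set against the gas phase; 0.5 kcal/mol or less counts as about the same. The calculation finds a barrier of 11.4 kcal/mol in the gas phase. In the conductor-like model acetonitrile raises the barrier by 1.0 kcal/mol and toluene raises it by 0.5 kcal/mol: the second counts as about the same as in the gas phase. In SMD acetonitrile raises the barrier by 0.5 kcal/mol and toluene raises it by 0.3 kcal/mol: both count as about the same as in the gas phase. The conductor-like model and SMD lie within 0.5 kcal/mol of each other in the barrier, for each solvent. S6 stands between C1 and O8 in every structure of the step. Charges are IAO charges. The labelled atoms are C1, S6 and O8 of `COC[C:1](COC)=[S+:6][O-:8]` and C5 and C7 of `FC(F)(F)[C:7]#[C:5]C(F)(F)F`: C1-C7 and O8-C5 form at them, C1-S6 drops to a single bond, C7-C5 drops to a double bond, and S6-O8 is drawn single on both sides. At the transition state the labelled atoms bear 0.26 e less charge, signs aside, than at the reactant end of the path. Of every 100 steps computed alike whose labelled atoms bear over 0.10 e less charge, signs aside, at the transition state, acetonitrile in the conductor-like model lowers the barrier in 31, leaves it about the same in 35 and raises it in 34: this step is one of the 34 with the higher barrier; in SMD acetonitrile leaves this step's barrier about the same.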